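Note to self: start with what sits on the reacting atoms in `C[N-:9][N+:1]#[C:2]C(F)(F)F.CC[C:5](C)=[CH2:7]>>CC[C@:5]1(C)[C:2](C(F)(F)F)=[N:1][N:9](C)[CH2:7]1`. As drawn, from left to right, this step is a 1,3-dipolar cycloaddition of a nitrile imine to an alkene. The nitrile imine `C[N-:9][N+:1]#[C:2]C(F)(F)F` offers a chain of three reacting atoms: C2, N1 and N9. C2 carries a trifluoromethyl group and is joined to N1 by a bond drawn triple. N1 is the middle atom, with the formal plus charge and no substituent. N9 carries a methyl group and the formal minus charge. The alkene `CC[C:5](C)=[CH2:7]` offers two reacting atoms, joined by the double bond C5-C7. C7 is the methylene end, with two hydrogens and no carbon substituent. C5 is the substituted end, with one methyl group, one ethyl group and no hydrogen.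

Now the bonds, read off the drawing. Two bonds form. C2-C5 is the new bond between the carbon with the trifluoromethyl group and the alkene carbon with the methyl and ethyl groups. N9-C7 is the new bond between the nitrogen with the methyl group and the methylene end. C5-C7 drops to a single bond. C2-N1 is drawn triple in the nitrile imine and double in the product. N9-N1 is drawn single on both sides, so the drawing alone shows no change there.

What is new in the product is a five-membered ring that carries no formal charges. C5 is now a quaternary stereocentre, bearing its methyl and ethyl groups along with C2 and C7.

Electronic energies in the gas phase, barriers from the separated molecules; both levels on geometries from B3LYP-D3(BJ)/def2-SVP. 11.6 kcal/mol at B3LYP/def2-SVP, 3.5 kcal/mol at B3LYP-D3(BJ)/def2-SVP: this step's barrier moves by -8.1 kcal/mol between the two. Its class, 173 steps computed alike, has a median of -6.6 kcal/mol for that change, with eight of ten from -7.9 kcal/mol to -5.7 kcal/mol: this step lies under the lower end of that span. What to allow for on a next step of this class computed alike: 1.3 kcal/mol around the barrier at B3LYP/def2-SVP with the class's median added, as in eight of ten or more of these steps. Tried on this step: 5.0 kcal/mol expected, 3.5 kcal/mol found at B3LYP-D3(BJ)/def2-SVP: off by 1.5 kcal/mol, outside the allowance.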